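`C/[N:9]=[N+:5](\C)[N-:7]c1ccccc1F.Cl[C:1]#[CH:2]>>C[N:9]1[N:5](C)[N:7](c2ccccc2F)[CH:2]=[C:1]1Cl`

`C/[N:9]=[N+:5](\C)[N-:7]C(=O)C(F)(F)F.Cl[C:1]#[CH:2]>>C[N:9]1[N:5](C)[N:7](C(=O)C(F)(F)F)[CH:2]=[C:1]1Cl`

The two reactions shown share their class: either one, taken from left to right as drawn, is a 1,3-dipolar cycloaddition of an azimine to an alkyne.

Both reactions start from the same alkyne and the same azimine backbone. The alkyne has chlorine on C1 and hydrogen on C2, with a triple bond between them. The backbone is a chain of three nitrogens: N9 carries a methyl group and is double-bonded to N5, N5 carries the second methyl group and a formal positive charge, and N7 carries a formal negative charge. Each left-hand side is two separate molecules, the azimine and the alkyne. Each right-hand side is one molecule with a five-membered ring, running N9, N5, N7, C2, C1 and back to N9, and the formal charges are gone. Across the arrow, the right-hand side has two bonds that the left-hand side lacks: N9-C1 and N7-C2. No bond breaks outright. N9-N5 drops to a single bond, and C1-C2 is a double bond on the right-hand side where the left-hand side has a triple bond.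

One group separates the two reactions, the group on N7. In the 2-fluorophenyl member it is a benzene ring joined to N7 through one ring carbon, with fluorine on the neighbouring ring carbon. In the trifluoroacetyl member it is a carbonyl carbon joined to N7, and that carbon carries a trifluoromethyl group. N7 is an atom whose bonds change, and the group sits directly on it on both sides of the arrow; on the right-hand side N7 is a ring nitrogen bonded to N5 and C2. The fluorine atoms of both groups stand further off.

Reactants and products keep the structures optimised at B3LYP-D3(BJ)/def2-SVP, where their harmonic frequencies are computed as well; either member's reaction energy is a difference between the separate, relaxed molecules of the two sides: right-hand side less left-hand side; a difference of 1.0 kcal/mol or less is too close to call; above that, the lower reaction energy is the more negative or less positive one; the reaction energies compared come from the single level B3LYP-D3(BJ)/def2-SVP, for the gas phase; the conditions behind a free energy are an ideal gas at 1 atm for each molecule, and 298.15 K; two molecules end as one in both reactions: translation and rotation are given up for vibration, a loss of entropy that the free energy counts and the electronic energy does not. The 2-fluorophenyl member has a reaction energy of -63.5 kcal/mol in electronic energy, the trifluoroacetyl member one of -69.6 kcal/mol; the trifluoroacetyl member's reaction energy is the lower of the two, by 6.1 kcal/mol. In free energy the 2-fluorophenyl member shows a reaction energy of -47.8 kcal/mol, the trifluoroacetyl member one of -52.6 kcal/mol; the difference comes to 4.8 kcal/mol, and the lower value belongs to the trifluoroacetyl member. Run the trifluoroacetyl member's reaction forwards and the 2-fluorophenyl member's backwards, on paper: the energy of that exchange is the trifluoroacetyl member's reaction energy less the 2-fluorophenyl member's. As the kind of energy changes, the 2-fluorophenyl member's reaction energy shifts by +15.7 kcal/mol, the trifluoroacetyl member's by +17.0 kcal/mol; with its sign, the difference is -6.1 kcal/mol before and -4.8 kcal/mol after the change, 1.3 kcal/mol apart. Within the class (570 counted pairs from 377 reactions), a reaction energy shifts by 17.1 kcal/mol in the median, a difference by 0.7 kcal/mol (sizes only); eight in ten differences change by 1.3 kcal/mol at most; ranking is possible in electronic energy for 447 pairs: in free energy the ranking comes out the same in 418, opposite in 1, too close to call in 28; this pair is part of that count. In the case of one more pair from this class, the difference in electronic energy serves as the estimate in free energy, to within 1.3 kcal/mol eight times out of ten; the lower member stays the lower in 418 of 447 pairs that can be ranked; for a single reaction energy the median shift is 17.1 kcal/mol, two times the difference's 0.7 kcal/mol or more; the counts compare one setting with the other and give no verdict on the harmonic treatment. In this pair the difference changes by 1.3 kcal/mol, within the rule's 1.3 kcal/mol; and the trifluoroacetyl member keeps the lower reaction energy from electronic energy to free energy.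

How often such an estimate holds was counted on some computed cases of the class; for further cases it may hold less often.

With the geometries unchanged, a better level, ωB97M-V/def2-TZVP, gives electronic reaction energies of -62.4 kcal/mol for the 2-fluorophenyl member and -66.9 kcal/mol for the trifluoroacetyl member.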